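`C[Si](C)(C)C[n:4]1[n:7][c:6](C)[o:3][c:8]1=O>>C[Si](C)(C)C[N-:4][N+:7]#[C:6]C.O=[C:8]=[O:3]`

`COc1cccc(-[n:4]2[n:7][c:6](C)[o:3][c:8]2=O)c1>>COc1cccc([N-:4][N+:7]#[C:6]C)c1.O=[C:8]=[O:3]`

Read from left to right, both reactions drawn here are of one class: each is a loss of carbon dioxide from a 1,3,4-oxadiazol-2(3H)-one to a nitrile imine.

Same in both the (trimethylsilyl)methyl member and the 3-methoxyphenyl member: a five-membered ring with two nitrogens, two carbons and one oxygen. Round the ring the order is N4, N7, C6, O3, C8, and C8 closes back onto N4. C6 carries a methyl group, and C8 carries an exocyclic carbonyl oxygen. Two ring bonds break, C6-O3 and N4-C8, and no bond forms. The ring opens into two fragments. C8 leaves with O3 and its carbonyl oxygen as carbon dioxide, and C8-O3 rises to a double bond. The other fragment is the nitrile imine, a chain of C6, N7 and N4 with the methyl group still on C6. C6-N7, drawn as a double bond in the ring, is drawn as a triple bond in this product, where N7 has a formal plus charge and N4 a formal minus charge.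

The one change is the group on N4, an atom that loses a bond in the reaction. In the (trimethylsilyl)methyl member, N4 holds a methylene carbon, and that carbon holds a silicon atom with three methyl groups. In the 3-methoxyphenyl member, N4 holds a phenyl ring directly, with a methoxy group at the meta position of that ring. Each group stays on N4 in the nitrile imine.

Both levels use one set of geometries, optimised at B3LYP-D3(BJ)/def2-SVP; a barrier means, for both members, the height above the reactant at its lowest located minimum; at 1.0 kcal/mol or less a gap counts as too close to call; every barrier below is an electronic energy in the gas phase.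

At B3LYP-D3(BJ)/def2-SVP, the (trimethylsilyl)methyl member has a barrier of 55.0 kcal/mol and the 3-methoxyphenyl member one of 53.9 kcal/mol; the gap is 1.1 kcal/mol, and the lower barrier is the 3-methoxyphenyl member's.

At B3LYP-D3(BJ)/def2-TZVP the calculation gives 52.5 kcal/mol for the (trimethylsilyl)methyl member and 51.5 kcal/mol for the 3-methoxyphenyl member; with 1.0 kcal/mol between the two, the barriers are too close to call.

With the change of level the (trimethylsilyl)methyl member's barrier moves by -2.5 kcal/mol and the 3-methoxyphenyl member's by -2.4 kcal/mol: the gap (the 3-methoxyphenyl member's barrier less the (trimethylsilyl)methyl member's) goes from -1.1 kcal/mol to -1.0 kcal/mol and so moves by 0.1 kcal/mol.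

For the 86 pairs counted in this class, which 41 reactions make up, barriers move by 2.5 kcal/mol in the median, gaps by 0.1 kcal/mol, each taken without its sign; in eight of ten pairs the gap moves by 0.4 kcal/mol at most; 29 of the pairs have a gap that is called at B3LYP-D3(BJ)/def2-SVP: at B3LYP-D3(BJ)/def2-TZVP the order is kept in 26 of these, turned round in none and too close to call in 3; this pair is one of those counted.

For a further pair of this class, the estimate of the gap at B3LYP-D3(BJ)/def2-TZVP is the gap at B3LYP-D3(BJ)/def2-SVP, to within 0.4 kcal/mol in eight cases of ten; a single barrier is another matter: its median move, 2.5 kcal/mol, is at least twice the gap's, 0.1 kcal/mol; these numbers leave aside how near either level comes to the truth.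

For this pair the gap's move is 0.1 kcal/mol: within the 0.4 kcal/mol that covers eight cases of ten; the pair's order, called at B3LYP-D3(BJ)/def2-SVP, comes too close to call at B3LYP-D3(BJ)/def2-TZVP.

How often such an estimate holds was counted on some computed cases of the class; for further cases it may hold less often.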